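The 4-pyridyl member is `Cl[B:6](Cl)[CH2:4]/[CH:5]=[CH:3]/c1ccncc1>>Cl[B:6](Cl)[C@@H:3](c1ccncc1)[CH:5]=[CH2:4]`, and the cyanomethyl member is `N#CC/[CH:3]=[CH:5]/[CH2:4][B:6](Cl)Cl>>N#CC[C@H:3]([CH:5]=[CH2:4])[B:6](Cl)Cl`. Taken from left to right as drawn, each of the two reactions is a 1,3-borotropic shift of an allylboron compound.

The single change between the two structures is the group on C3: a pyridine ring in the 4-pyridyl member, a cyanomethyl group in the cyanomethyl member. Left-hand side, both members: boron B6, carrying two chlorines, is bonded to the methylene carbon C4; C4 is bonded to C5, and C5 is double-bonded to C3. Right-hand side, both members: an allylboron compound again, now with boron at the other end of the three-carbon chain, on C3, and C4 as a terminal methylene. Note for later: the same bonds change in both members. The B6-C3 bond forms and the B6-C4 bond breaks. C4-C5 rises to a double bond, and C5-C3 drops to a single bond. The changed group stands directly on C3 on both sides, so it is on a reacting atom: an alkene carbon on the left, the boron-bearing carbon on the right. In the 4-pyridyl member, the ring carbon opposite the ring nitrogen is the atom bonded to C3. In the cyanomethyl member, a methylene carbon is bonded to C3, and the cyano group is one atom further off, on that methylene.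

Lower means more negative or less positive, and a lower member is named only where the two differ by more than 1.0 kcal/mol; only the level changes; the reaction energies stay electronic and in the gas phase; for both members the reaction energy is taken between the reactant and the product, each at its lowest located minimum, right-hand side less left-hand side; reactants and products keep the structures optimised at B3LYP-D3(BJ)/def2-SVP, at whichever level their energy is computed. The 4-pyridyl member has a reaction energy of 6.0 kcal/mol at B3LYP-D3(BJ)/def2-SVP, the cyanomethyl member one of 1.7 kcal/mol: a difference of 4.3 kcal/mol, and the cyanomethyl member lies lower. At ωB97M-V/def2-TZVP, 4.5 kcal/mol is computed as the reaction energy of the 4-pyridyl member, 2.2 kcal/mol as that of the cyanomethyl member, so that the cyanomethyl member lies 2.3 kcal/mol lower. Run the cyanomethyl member's reaction forwards and the 4-pyridyl member's backwards, on paper: the energy of that exchange is the cyanomethyl member's reaction energy less the 4-pyridyl member's. From B3LYP-D3(BJ)/def2-SVP to ωB97M-V/def2-TZVP, -1.5 kcal/mol is the shift of the 4-pyridyl member's reaction energy and +0.5 kcal/mol that of the cyanomethyl member's; the difference was -4.3 kcal/mol and becomes -2.3 kcal/mol: a change of 2.0 kcal/mol. For 130 counted pairs from 95 reactions of the class, the median shift of a reaction energy is 0.8 kcal/mol in size, the median change of a difference 1.4 kcal/mol; eight in ten differences change by 2.2 kcal/mol or less; for the 105 pairs that can be ranked at B3LYP-D3(BJ)/def2-SVP, the ranking at ωB97M-V/def2-TZVP is the same in 97, reversed in none and too close to call in 8; this pair was itself counted for the class. In the case of one more pair from this class, no correction is applied: the difference at B3LYP-D3(BJ)/def2-SVP is taken over at ωB97M-V/def2-TZVP, and eight times out of ten that misses by 2.2 kcal/mol or less; the lower member stays the lower in 97 of 105 pairs that can be ranked; single reaction energies are shifted no more than differences in this class: 0.8 kcal/mol against 1.4 kcal/mol in the median; the counts compare one setting with the other and give no verdict on either level. Held against that rule, this pair's difference changes by 2.0 kcal/mol, within the rule's 2.2 kcal/mol; the cyanomethyl member stays the lower member, at B3LYP-D3(BJ)/def2-SVP and at ωB97M-V/def2-TZVP.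

How often such an estimate holds was counted on some computed cases of the class; for further cases it may hold less often.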